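The alkene here is `CC(C)C[C:2]1=[CH:6]CCC1`, and its double bond joins two different carbons. C2 carries the isobutyl chain and a ring carbon, and it has no hydrogen. C6 carries one hydrogen and a ring carbon. Both sit in a five-membered carbon ring. The partner is nitrous oxide, `[N-:9]=[N+:5]=[O:1]`, a chain of three atoms: the terminal nitrogen N9 with a formal negative charge, the central nitrogen N5 with a formal positive charge, and the oxygen O1. N9 and O1 are the two ends, and these are the atoms that take up new bonds to carbon.

There are two ways to line the molecules up. In `[N-:9]=[N+:5]=[O:1].CC(C)C[C:2]1=[CH:6]CCC1>>CC(C)C[C@@:2]12CCC[C@@H:6]1[O:1][N:5]=[N:9]2`, O1-C6 forms and N9-C2 forms, putting the nitrogen on the carbon with the isobutyl chain. This is the isobutyl-bearing carbon at nitrogen path, and its product is `CC(C)C[C@@:2]12CCC[C@@H:6]1[O:1][N:5]=[N:9]2`. The isobutyl-bearing carbon at oxygen path swaps the ends: O1-C2 forms and N9-C6 forms, to give `CC(C)C[C@:2]12CCC[C@H:6]1[N:9]=[N:5][O:1]2`. Each product has a new five-membered ring of C2, C6, O1, N5 and N9. On both paths C2-C6 drops to a single bond, and O1-N5 drops to a single bond.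

From these structures alone, the forecaster reasoned that the alkene would push electron density into the three-atom partner. The forecaster argued that the alkene's donor orbital would be polarized toward C6. It reasoned that attack at C6 would leave the developing positive charge on C2. The isobutyl group should stabilize that charge. The forecaster judged that N9 would accept electrons better than O1, so N9 should bond to C6 and the oxygen should close onto C2. The forecaster thought that the small oxygen should reach C2 with its isobutyl chain, and that the terminal nitrogen should suit C6. The forecaster expected that the isobutyl-bearing carbon at oxygen path would have the lower barrier.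

The level is ωB97M-V/def2-TZVP//B3LYP-D3(BJ)/def2-SVP in the gas phase, the energies are given in electronic energy and a barrier is counted from the separated molecules, unless something else is named. Now the barriers: the blind forecast that the isobutyl-bearing carbon at oxygen path would have the lower barrier does not hold: the barrier in electronic energy above the separated molecules at ωB97M-V/def2-TZVP//B3LYP-D3(BJ)/def2-SVP in the gas phase on the isobutyl-bearing carbon at nitrogen path, 26.7 kcal/mol, and that on the isobutyl-bearing carbon at oxygen path, 25.9 kcal/mol, are about the same.

Next comes the geometry at each saddle point. At the transition state the reacting atoms form a ring of five atoms on each path. For how far the new bonds have come, the bond orders are of Wiberg's kind, in the IAO basis, at B3LYP-D3(BJ)/def2-SVP. The optimised structure has lengths of 2.11 Å for O1-C6 and 2.04 Å for N9-C2 at the transition state of the isobutyl-bearing carbon at nitrogen path. O1-C6 has covered 34% of the way to its product bond order, and N9-C2 has covered 43% of the way to its product bond order. The rival saddle point has lengths of 2.17 Å for O1-C2 and 2.02 Å for N9-C6 at the transition state of the isobutyl-bearing carbon at oxygen path. O1-C2 has covered 31% of the way to its product bond order, and N9-C6 has covered 44% of the way to its product bond order.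

Back to the two barriers, the barrier in electronic energy above the separated molecules at ωB97M-V/def2-TZVP//B3LYP-D3(BJ)/def2-SVP in the gas phase of the isobutyl-bearing carbon at oxygen path and that of the isobutyl-bearing carbon at nitrogen path lie 0.8 kcal/mol apart, which counts as about the same. The isobutyl-bearing carbon at oxygen path and the isobutyl-bearing carbon at nitrogen path lie too close to name a winner. As for where the saddle points sit along the path, the transition state is early in both paths. On the product side, the reaction energy in electronic energy between the separate, relaxed molecules of the two sides at ωB97M-V/def2-TZVP//B3LYP-D3(BJ)/def2-SVP in the gas phase on the isobutyl-bearing carbon at nitrogen path, -15.7 kcal/mol, and that on the isobutyl-bearing carbon at oxygen path, -16.6 kcal/mol, are about the same. For the method behind the geometries, the barrier in electronic energy above the separated molecules at B3LYP-D3(BJ)/def2-SVP in the gas phase on the isobutyl-bearing carbon at nitrogen path, 21.4 kcal/mol, is higher than that on the isobutyl-bearing carbon at oxygen path, 20.3 kcal/mol.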